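`C[C:2](=[O:4])[O:5][C@:8](C)(c1ccc([N+](=O)[O-])cc1)[CH3:1]`

Here is what I see on the page. The carbon C8 carries four groups: the ester oxygen O5, a methyl group, a para-nitrophenyl ring and a second methyl carbon, C1, which holds H1 among its hydrogens. On the other side of O5 sits the acetyl carbon C2, with its own methyl group and the double-bonded oxygen O4. So this is an ester of acetic acid on a carbon with no hydrogen of its own. The reaction as drawn is `C[C:2](=[O:4])[O:5][C@:8](C)(c1ccc([N+](=O)[O-])cc1)[CH3:1]>>C[C:2]([OH:4])=[O:5].C[C:8](c1ccc([N+](=O)[O-])cc1)=[CH2:1]`. As drawn, from left to right, this step is an ester pyrolysis (syn elimination of an acid from a carboxylic or carbonic ester).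

Now read the two sides against each other. H1 leaves C1 and ends up on O4, so H1-O4 is the new bond and H1-C1 breaks. C8-O5 breaks as well, which sets the acetic acid free from the alkene. C1-C8 rises to a double bond, O5-C2 rises to a double bond, and C2-O4 drops to a single bond. The para-nitrophenyl ring stays on C8, drawn unchanged on both sides. At the transition state the reacting atoms H1, O4, C2, O5, C8 and C1 form a ring of six atoms.

Here the level is B3LYP-D3(BJ)/def2-SVP in the gas phase, energies are told in electronic energy and a barrier is measured from the minimum at the reactant end of the path, save where something else is named. The bond orders are of Wiberg's kind, in the IAO basis.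

Look at H1, drawn on C1, and at the C8-O5 bond. 4% of the way along the stretch of the path in which the bonds change, the electronic energy at B3LYP-D3(BJ)/def2-SVP in the gas phase lies 15.8 kcal/mol above the minimum at the reactant end of the path; H1-O4 measures 1.94 Å (bond order 0.03), H1-C1 measures 1.09 Å (0.91), C8-O5 measures 1.62 Å (0.79).

How high is the top of the climb as H1 moves between C1 and O4? With H1 in transit the climb comes out as a 39.6 kcal/mol barrier at B3LYP-D3(BJ)/def2-SVP in the gas phase, in electronic energy, above the minimum at the reactant end of the path, and the calculation also gives a 45.9 kcal/mol barrier at ωB97M-V/def2-TZVP//B3LYP-D3(BJ)/def2-SVP in the gas phase, in electronic energy, above the minimum at the reactant end of the path.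

Where along the changes at H1, O5 and C8 does the transition state lie? 66% of the way along the stretch of the path in which the bonds change, the electronic energy at B3LYP-D3(BJ)/def2-SVP in the gas phase lies 39.6 kcal/mol above the minimum at the reactant end of the path; H1-O4 measures 1.38 Å (bond order 0.31), H1-C1 measures 1.26 Å (0.54), C8-O5 measures 2.17 Å (0.25). What do H1-O4, H1-C1 and C8-O5 add up to there as a group? At the transition state the three forming and breaking bonds stand, on average, at 52% of their change in bond order; under 40% counts as early and over 60% as late, so it is central; the per cent of the stretch measures something else, the place on the way. For the changes at C8, O5 and H1, the path has a single stage.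

Turn now to H1 between C1 and O4, and to O5 on its way off C8. 96% of the way along the stretch of the path in which the bonds change, the electronic energy at B3LYP-D3(BJ)/def2-SVP in the gas phase lies 21.2 kcal/mol above the minimum at the reactant end of the path; H1-O4 measures 0.99 Å (bond order 0.74), H1-C1 measures 1.78 Å (0.09), C8-O5 measures 2.35 Å (0.03).

The path goes on beyond the point at 96% of that stretch: the energy there is still 13.5 kcal/mol above the minimum at the product end of the path. For the whole step the calculation gives a 7.7 kcal/mol reaction energy at B3LYP-D3(BJ)/def2-SVP in the gas phase, in electronic energy, between the minima at the two ends of the path.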